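Let us start with what is drawn on the board. The azide `Clc1cccc([N:8]=[N+:3]=[N-:6])c1` carries its three nitrogens in a row: N8 is the one bonded to the chlorophenyl ring, N3 sits in the middle with the formal positive charge, and N6 is the terminal atom with the formal negative charge. The chlorine is on the ring, meta to the carbon that holds N8. The alkyne `C[C:7]#[C:5]Br` has a methyl group on C7 and a bromine on C5. In the product `C[c:7]1[n:8](-c2cccc(Cl)c2)[n:3][n:6][c:5]1Br` the methyl-bearing C7 is joined to the aryl-bearing N8, and the bromine-bearing C5 is joined to N6. We read two new bonds off the drawing: N8-C7 forms and N6-C5 forms, and so a five-membered ring closes in the product. The triple bond C7-C5 of the alkyne is drawn as a ring bond of the triazole afterwards.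

We have one saddle point for this step, with the minima on either side of it, and these structures are kept throughout. What we want to ask is this: how high is the barrier, and how does that number depend on the level at which we evaluate the energy? Before any number goes on the board we fix our convention: what follows is electronic energy at B3LYP-D3(BJ)/def2-SVP in the gas phase wherever nothing else is named, with each barrier counted from the separated molecules.

We take the levels by name, one after another, and in the calculation, with the saddle point and the minima on both sides kept as optimised at B3LYP-D3(BJ)/def2-SVP, the barrier in electronic energy above the separated molecules in the gas phase comes to 16.2 kcal/mol at B3LYP-D3(BJ)/def2-SVP, 21.0 kcal/mol at B3LYP/6-31G(d), 20.1 kcal/mol at M06-2X/6-31G(d) and 20.9 kcal/mol at ωB97X-D/def2-SVP.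

Next we write the differences against the geometry's own level, in the same order. For the first of the other levels, in electronic energy in the gas phase, the change from B3LYP-D3(BJ)/def2-SVP to B3LYP/6-31G(d)//B3LYP-D3(BJ)/def2-SVP raises the barrier, counted from the separated molecules, by 4.9 kcal/mol. For the second one, in electronic energy in the gas phase, the change from B3LYP-D3(BJ)/def2-SVP to M06-2X/6-31G(d)//B3LYP-D3(BJ)/def2-SVP raises the barrier, counted from the separated molecules, by 3.9 kcal/mol. And for the third, in electronic energy in the gas phase, the change from B3LYP-D3(BJ)/def2-SVP to ωB97X-D/def2-SVP//B3LYP-D3(BJ)/def2-SVP raises the barrier, counted from the separated molecules, by 4.7 kcal/mol.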